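`O[CH3:8].[H]/[N:1]=[CH:3]/[CH:4]=[C:5]=C`

Consider first what the drawn structures place around the reacting atoms. On one side stands methanol, whose carbon C8 bears the hydroxyl group and three hydrogens, one of them H8. On the other stands an open chain capped by nitrogen. N1 carries one hydrogen and a double bond to C3, C3 and C4 each carry one hydrogen, and C4 is doubly bonded to C5, the central carbon of an allene that ends in a terminal methylene group. The reaction as drawn is `O[CH3:8].[H]/[N:1]=[CH:3]/[CH:4]=[C:5]=C>>C=[C:5](/[CH:4]=[CH:3]\[NH2:1])[CH2:8]O`.

Reading across the arrow, C8-C5 forms, N1-H8 forms and C8-H8 breaks. N1-C3 drops to a single bond, C4-C3 rises to a double bond and C5-C4 drops to a single bond. Two bonds form and one breaks, and at the transition state the reacting atoms make a ring of six atoms: H8, C8, C5, C4, C3 and N1. On the product side N1 carries two hydrogens, one of them the former H8. C8 has become a methylene group that still bears the hydroxyl group and is now bonded to C5. C5 keeps its double bond to the terminal methylene group and has three carbon neighbours.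

What should such a step cost, and how should it run? From these structures alone, the path should pass through one transition state with no intermediate, and it should run in one stage. The forecaster reasoned that a methyl carbon-hydrogen bond would be a poor hydrogen source. It expected the hydroxyl group on C8 to help only a little. The forecaster thought that the central allene carbon and the nitrogen end would make a favourable acceptor. It judged that breaking a strong aliphatic carbon-hydrogen bond in a thermal step would still be costly. The forecaster argued that the nitrogen would be the most basic terminus of the chain. It pictured the hydrogen in a short bridge between two heavy atoms, and it expected N1-H8 to change before C8-C5. A strongly exothermic change should be offset by the poor donor, and the forecaster concluded that the transition state would be central.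

The path itself comes next. For all that follows, energies are given in electronic energy at B3LYP-D3(BJ)/def2-SVP in the gas phase, unless something else is named, and a barrier is counted from the complex of the two partners. The bond orders are of Wiberg's kind, in the IAO basis.

The atoms to watch are C8 and C5, which must join, and H8, which must pass from C8 to N1. At 1% of the stretch of the path in which the bonds change the electronic energy at B3LYP-D3(BJ)/def2-SVP in the gas phase is 13.1 kcal/mol above the complex of the two partners, with C8-C5 at 2.69 Å (bond order 0.02), N1-H8 at 1.86 Å (0.06), C8-H8 at 1.11 Å (0.87).

Where along this stretch does the saddle point stand? The transition state lies at 37% of the stretch of the path in which the bonds change. That saddle point carries a barrier of 38.4 kcal/mol in electronic energy above the complex of the two partners at B3LYP-D3(BJ)/def2-SVP in the gas phase. Beside it stands a barrier of 45.1 kcal/mol in electronic energy above the complex of the two partners at ωB97M-V/def2-TZVP//B3LYP-D3(BJ)/def2-SVP in the gas phase. On the height, the blind forecast of 40.0 kcal/mol for the barrier in electronic energy above the complex of the two partners at B3LYP-D3(BJ)/def2-SVP in the gas phase lies 1.6 kcal/mol over the calculated value and counts as a hit.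

How far has each bond come at the saddle point? N1-H8 is further along than C8-C5 at the transition state, and at the transition state, C8-H8 is further along than C8-C5. N1-H8 and C8-H8 are about equally far along at the transition state. For the place of the saddle point on the path, the blind forecast that the transition state would be central holds: judged by how far the bond changes have come, the transition state is central.

Do the bonds change together or one after the other? Each bond can be placed on the stretch by the midpoint of its own change. Here C8-H8 is half changed at 34% of the stretch of the path in which the bonds change, N1-H8 is half changed at 35% of that stretch, and C8-C5 is half changed at 54% of that stretch. Along the path C8-H8 and N1-H8 change together, and along the path C8-C5 lags behind C8-H8. The blind forecast that N1-H8 would change before C8-C5 along the path holds: along the path N1-H8 changes before C8-C5. As for the form of the path, the forecast that the path would run in one stage holds: along the path the bonds change in one stage.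

The next place to look is the carbon-carbon contact and the two distances to H8, near the close of the stretch. At 96% of the stretch of the path in which the bonds change the electronic energy at B3LYP-D3(BJ)/def2-SVP in the gas phase is 3.7 kcal/mol above the complex of the two partners, with C8-C5 at 1.99 Å (bond order 0.81), N1-H8 at 1.01 Å (0.87), C8-H8 at 2.13 Å (0.02). At 96% of that stretch the path is not yet at its end: the energy there lies 45.0 kcal/mol above the minimum at the product end of the path. The calculation finds a reaction energy in electronic energy between the minima at the two ends of the path at B3LYP-D3(BJ)/def2-SVP in the gas phase that comes to -41.3 kcal/mol.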